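Two reactions on the page: the acetoxy member, `[CH:8]#[N+:4][CH2-:2].CC(=O)O[CH:1]=[C:6](C)C>>CC(=O)O[C@H:1]1[CH:8]=[N:4][CH2:2][C:6]1(C)C`, and the formyl member, `[CH:8]#[N+:4][CH2-:2].C[C:6](C)=[CH:1]C=O>>C[C:6]1(C)[CH2:2][N:4]=[CH:8][C@H:1]1C=O`.

The pair shown is made of two reactions of a single class: from left to right as drawn, a 1,3-dipolar cycloaddition of a nitrile ylide to an alkene each time.

Both reactions start from the same nitrile ylide: C8 bears one hydrogen and is triple-bonded to the positively charged N4, and N4 is joined to the methylene carbon C2, which carries the negative charge. The second molecule on the left-hand side is an alkene each time, with a double bond C1-C6; C6 holds two methyl groups, C1 holds one hydrogen and the group that varies. On the right-hand side of each reaction stands one molecule, a five-membered ring of C1, C8, N4, C2 and C6 with no formal charges. Two bonds are new there: C8-C1 forms and C2-C6 forms. The double bond C1-C6 drops to a single bond, and the carbon-nitrogen triple bond of the ylide is a double bond in the ring. The one changed group is the substituent on C1. In the acetoxy member it is an acetoxy group, attached through its oxygen; in the formyl member it is a formyl group, attached through its carbon. On both sides of each reaction it sits directly on C1, an atom whose bonds change.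

Neither kind of energy has structures of its own: structures and harmonic frequencies are those of B3LYP-D3(BJ)/def2-SVP; neither the level nor the medium changes: each number is a reaction energy at B3LYP-D3(BJ)/def2-SVP in the gas phase; two reaction energies within 1.0 kcal/mol of each other are too close to call; otherwise the more negative one is named as the lower; a reaction energy is, for both members, the difference between the separate, relaxed molecules of the two sides, left-hand side subtracted from right-hand side; free energy is meant at 298.15 K, with each molecule as an ideal gas at 1 atm; two molecules end as one in both reactions: translation and rotation are given up for vibration, a loss of entropy that the free energy counts and the electronic energy does not. For the reaction energy in electronic energy the calculation returns -66.5 kcal/mol for the acetoxy member and -61.9 kcal/mol for the formyl member: the acetoxy member is lower in reaction energy by 4.6 kcal/mol. In free energy, -46.8 kcal/mol is computed as the reaction energy of the acetoxy member, -42.7 kcal/mol as that of the formyl member, so that the acetoxy member lies 4.1 kcal/mol lower. The difference, the formyl member's reaction energy less the acetoxy member's, is what a formal exchange would cost or give: the formyl member's reaction forwards together with the acetoxy member's backwards. As the kind of energy changes, the acetoxy member's reaction energy shifts by +19.7 kcal/mol, the formyl member's by +19.2 kcal/mol; that takes the difference from +4.6 kcal/mol to +4.1 kcal/mol: a change of 0.5 kcal/mol. From 176 reactions of this class 149 pairs were formed and counted: by size, reaction energies shift by 19.3 kcal/mol in the median and differences change by 0.6 kcal/mol; eight in ten differences change by no more than 1.0 kcal/mol; for the 115 pairs that can be ranked in electronic energy, the ranking in free energy is the same in 103, reversed in none and too close to call in 12; this pair was itself counted. If the pair is a new one of this class, estimate the difference in free energy by the one in electronic energy; eight times out of ten the two lie within 1.0 kcal/mol; the lower member stays the lower in 103 of 115 pairs that can be ranked; for a single reaction energy the median shift is 19.3 kcal/mol, two times the difference's 0.6 kcal/mol or more; the 1.0 kcal/mol reflects how the differences scatter, not how accurate the harmonic treatment is. In this pair the difference changes by 0.5 kcal/mol, within the rule's 1.0 kcal/mol; the ranking is the same both times: the acetoxy member lies lower in electronic energy and in free energy.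

How often such an estimate holds was counted on some computed cases of the class; for further cases it may hold less often.

B3LYP-D3(BJ)/def2-SVP puts the electronic reaction energies too high: on the same geometries ωB97M-V/def2-TZVP gives -74.1 kcal/mol for the acetoxy member and -70.8 kcal/mol for the formyl member.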